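Student: Which bonds have to be made and broken in `C[SiH:8](C)[O:3]/[C:2](C(F)(F)F)=[CH:4]\[C:1](C1CC1)=[O:9]>>C[SiH:8](C)[O:9]/[C:1](C1CC1)=[CH:4]\[C:2](C(F)(F)F)=[O:3]`, and how high is the barrier of this step?

Tutor: O9-Si8 has to be made and O3-Si8 has to be broken. As drawn, from left to right, this step is a 1,5-shift of a silyl group between the two oxygens of a silyl enol ether of a 1,3-dicarbonyl compound. Let us walk through the reactant atom by atom. Si8 carries two methyl groups and one hydrogen, and its fourth bond goes to O3. O3 is the enol ether oxygen on C2. C2 also bears the trifluoromethyl group and is double-bonded to C4. C4 bears one hydrogen and is singly bonded to C1. C1 is a carbonyl carbon: it holds O9 by a double bond and carries the cyclopropyl group. The chain O3, C2, C4, C1, O9 links the two oxygens, and Si8 passes from one end of it to the other. In the same step, C2-O3 rises to a double bond and O9-C1 drops to a single bond. C1-C4 rises to a double bond, and C4-C2 drops to a single bond. The trifluoromethyl group, the cyclopropyl group and the substituents on Si8 stay where they are drawn. What is new in the product `C[SiH:8](C)[O:9]/[C:1](=[CH:4]\[C:2](=[O:3])C(F)(F)F)C1CC1` is this: the dimethylsilyl group stands on O9, C1 now bears the enol ether oxygen beside the cyclopropyl group, and C2 is a carbonyl carbon bearing the trifluoromethyl group. The two ends of the chain carry different groups, so reactant and product are different molecules.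

Counted from the reactant at its lowest located minimum: electronic energies, gas phase, geometries from B3LYP-D3(BJ)/def2-SVP throughout. From B3LYP-D3(BJ)/def2-SVP to ωB97M-V/def2-TZVP this step's barrier goes from 8.7 kcal/mol to 8.9 kcal/mol: by +0.2 kcal/mol. Eight of ten of the 49 steps of its class computed alike show a move between -0.5 kcal/mol and +0.5 kcal/mol, with a median of +0.1 kcal/mol: this step lies inside that span. The class's median move, +0.1 kcal/mol, is small: what counts on a next step of this class computed alike is the allowance: the barrier at B3LYP-D3(BJ)/def2-SVP with the median added came within 0.6 kcal/mol of the barrier at ωB97M-V/def2-TZVP in eight of ten or more of these steps. This step's own sum, 8.8 kcal/mol, misses its barrier at ωB97M-V/def2-TZVP by 0.1 kcal/mol: within the allowance.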